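Which bonds does the step `FC(F)(F)[C:5]1=[CH:4][CH2:8]C[CH2:1]1>>FC(F)(F)[C:5]1=[CH:1]C[CH:8]=[CH:4]1.[H][H]` make and break, and what barrier does it have? As drawn, from left to right, this step is a loss of dihydrogen from a five-membered ring (a 1,4-elimination across the ring).

The bond to be made is H8-H1, and the bonds to be broken are H8-C8 and C1-H1. Besides these, C8-C4 and C5-C1 each rise to a double bond, and C4-C5 drops to a single bond. The reactant is a cyclopentene: a ring of five carbon atoms with one double bond and a trifluoromethyl group on one of its two alkene carbons. In the labels, that double bond is C4-C5. The trifluoromethyl group stands on C5, which bears no hydrogen, and C4 bears one hydrogen. C8 is the ring neighbour of C4, and C1 is the ring neighbour of C5. Each of these two is a methylene carbon, with H8 on C8 and H1 on C1 and one further hydrogen on each. The fifth ring atom is an unlabelled methylene carbon between C1 and C8, and none of its bonds changes. Read along the ring, C1, C5, C4 and C8 make a chain of four carbons, with the double bond in the middle and the two departing hydrogens at its ends. H8 and H1 leave as dihydrogen, the second product. The other product is a cyclopentadiene: its new double bonds are C8-C4 and C5-C1, linked through the single bond C4-C5, and C1 and C8 now bear one hydrogen each.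

Electronic energies in the gas phase, barriers from the reactant at its lowest located minimum; both levels on geometries from B3LYP-D3(BJ)/def2-SVP. The barrier of this step: 64.2 kcal/mol at B3LYP/def2-SVP; 62.2 kcal/mol at B3LYP-D3(BJ)/def2-SVP; the move, -2.0 kcal/mol. In its class, 149 steps computed alike, the same change comes to -1.5 kcal/mol in the median and to between -2.1 kcal/mol and -0.9 kcal/mol in eight of ten: this step lies inside that span. In eight of ten or more of these steps the class's median, added to the barrier at B3LYP/def2-SVP, gave the barrier at B3LYP-D3(BJ)/def2-SVP to within 0.6 kcal/mol: on a next step of the class computed alike allow for that much. For this step the sum is 62.7 kcal/mol and the barrier at B3LYP-D3(BJ)/def2-SVP 62.2 kcal/mol: 0.5 kcal/mol apart, within the allowance.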